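The first partner is `C[C:2](=[O:1])O`. Its carbon C2 carries a methyl group and a hydroxyl group and is doubly bonded to O1. The second partner is `C[CH:3](C)/[N:7]=[CH:6]/N`. Its carbon C6 bears one hydrogen and an amino group and is doubly bonded to N7. N7 is in turn singly bonded to C3, which holds two methyl groups and the hydrogen H3.

What has to happen on the way to `C[C:3](C)=[N:7][CH:6](N)[C:2](C)(O)[OH:1]`? C2-C6 forms, O1-H3 forms and C3-H3 breaks. As drawn, C6-N7 drops to a single bond, C3-N7 rises to a double bond and C2-O1 drops to a single bond. The labelled reaction is `C[C:2](O)=[O:1].C[CH:3](C)/[N:7]=[CH:6]/N>>C[C:2](O)([OH:1])[CH:6](N)[N:7]=[C:3](C)C`. The reacting atoms O1, C2, C6, N7, C3 and H3 make up a ring of six atoms at the transition state.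

How hard would one expect this to be? The forecaster reasoned that the hydroxyl group on C2 should make this carbon a poor target for attack. It thought that the carbon with two hydroxyl groups in the product would be an unattractive goal, and that no surroundings would help. From this it guessed its barrier.

What timing was pictured? The forecaster expected C2-C6 to form first, with positive charge that should build on N7 and negative charge that should build on O1. It reasoned that H3 would leave C3 only once this separation had developed. The transition state should therefore be late, and the hydrogen transfer was expected as a second stage beyond it. Within that transfer, the forecaster thought that O1 would reach for H3 before C3 let go, so that O1-H3 would change before C3-H3.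

Now the path itself, with two conventions to settle. On the energies: what follows is electronic energy at B3LYP-D3(BJ)/def2-SVP in the gas phase wherever nothing else is named, with each barrier counted from the complex of the two partners. On the bonds: the bond orders are of Wiberg's kind, in the IAO basis.

Where do the atoms stand at the reactant end of the stretch? Look at the gap between the two carbons and at where H3 sits: 1% into the stretch of the path in which the bonds change, the electronic energy at B3LYP-D3(BJ)/def2-SVP in the gas phase stands at 26.0 kcal/mol above the complex of the two partners; C2-C6 is 2.65 Å long (bond order 0.02), O1-H3 is 1.74 Å long (0.06), C3-H3 is 1.09 Å long (0.85).

Where does the top of the path lie? The transition state comes at 52% of the stretch of the path in which the bonds change. The calculation finds there a barrier of 60.9 kcal/mol in electronic energy above the complex of the two partners at B3LYP-D3(BJ)/def2-SVP in the gas phase. Single-point energies on the same geometries give a barrier of 65.1 kcal/mol in electronic energy above the complex of the two partners at ωB97M-V/def2-TZVP//B3LYP-D3(BJ)/def2-SVP in the gas phase. As to the height, the blind forecast of 34.0 kcal/mol for the barrier in electronic energy above the complex of the two partners at B3LYP-D3(BJ)/def2-SVP in the gas phase was 26.9 kcal/mol too low.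

How do the three bonds compare at that point? C3-H3 and O1-H3 are about equally far along at the transition state, and at the transition state, O1-H3 is further along than C2-C6. The forecast that C2-C6 would form first therefore does not hold. On the place of the saddle point: the blind forecast that the transition state would be late does not hold: judged by how far the bond changes have come, the transition state is central.

What does the molecule look like beyond the top? The thing to check is which atom now holds H3 and how close the two carbons have come: 74% into the stretch of the path in which the bonds change, the electronic energy at B3LYP-D3(BJ)/def2-SVP in the gas phase stands at 52.4 kcal/mol above the complex of the two partners; C2-C6 is 1.99 Å long (bond order 0.61), O1-H3 is 1.00 Å long (0.76), C3-H3 is 1.76 Å long (0.09).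

Does the path divide into parts? The blind forecast that the path would run in two stages does not hold: the path runs in one stage.

That leaves the sequence of the two bonds to hydrogen. C3-H3 reaches half of its change at 48% of the stretch of the path in which the bonds change, and O1-H3 reaches half of its change at 49% of that stretch. The blind forecast that O1-H3 would change before C3-H3 along the path stays open: the calculation does not settle it.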